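`Br[C:2]([CH:5]=[CH2:3])=[CH2:1].C[N:9]=[O:8]>>C[N:9]1[CH2:1][C:2](Br)=[CH:5][CH2:3][O:8]1`

`CO[C:2]([CH:5]=[CH2:3])=[CH2:1].C[N:9]=[O:8]>>CO[C:2]1=[CH:5][CH2:3][O:8][N:9](C)[CH2:1]1`

Read from left to right, both reactions drawn here are of one class: each is a hetero-Diels-Alder reaction of a diene with a heterodienophile.

What stays the same in the bromo member and the methoxy member is the partner, nitrosomethane, with a methyl group on N9 and a double bond from N9 to O8, and the four-carbon chain of a butadiene, running C1, C2, C5, C3. Two bonds form in both: C1-N9 closes one side of the ring, and C3-O8 closes the other. No bond breaks outright. C1-C2 drops to a single bond, C5-C3 drops to a single bond, N9-O8 drops to a single bond, and C2-C5 rises to a double bond. The one group changed sits on C2: a bromine atom in the bromo member, a methoxy group in the methoxy member. C2 forms no new bond itself, but it is next to C1, which bonds to N9. Each product is a six-membered ring of N9, C1, C2, C5, C3 and O8, with the nitrogen and oxygen joined and the methyl group still on N9. The bromine atom or methoxy group stays on C2, now a ring alkene carbon.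

The kind of energy and the level stay the same throughout: electronic energy, at B3LYP-D3(BJ)/def2-SVP; no structure is optimised anew in the solvent model: the geometries are the gas-phase ones; both members' barriers are counted from the separated molecules; two barriers that lie 1.0 kcal/mol or less apart count as too close to call.

In the gas phase the calculation gives 2.7 kcal/mol for the bromo member and 5.0 kcal/mol for the methoxy member, a gap of 2.3 kcal/mol with the bromo member as the lower.

In a conductor-like polarizable continuum model of acetonitrile, the bromo member has a barrier of 4.5 kcal/mol and the methoxy member one of 5.1 kcal/mol: the two lie 0.6 kcal/mol apart, too close to call.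

Between the gas phase and the conductor-like model of acetonitrile the two barriers move by +1.8 kcal/mol (the bromo member) and +0.1 kcal/mol (the methoxy member); the gap, the methoxy member's barrier less the bromo member's, goes from +2.3 kcal/mol to +0.6 kcal/mol: a move of 1.7 kcal/mol.

For the 501 pairs counted in this class, which 513 reactions make up, the median size of a barrier's move is 0.9 kcal/mol, that of a gap's move 0.6 kcal/mol; 1.3 kcal/mol or less holds for eight of ten gaps; 350 of the pairs have a gap that is called in the gas phase: in the conductor-like model of acetonitrile the order is kept in 322 of these, turned round in none and too close to call in 28; the count holds this pair too.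

Should a further pair of this class come up, what the gap is in the gas phase serves as the estimate in the conductor-like model of acetonitrile, and 1.3 kcal/mol is what eight of ten keep within; against a gap's 0.6 kcal/mol, a barrier's own median move is 0.9 kcal/mol: more, but not twice as much; these numbers leave aside how near the continuum model comes to the truth.

The gap of this pair moves by 1.7 kcal/mol, which lies beyond the 1.3 kcal/mol of eight in ten; the order of the two is called in the gas phase and too close to call in the conductor-like model of acetonitrile.

How often such an estimate holds was counted on some computed cases of the class; for further cases it may hold less often.

Outside that comparison, on the same geometries, the more reliable ωB97M-V/def2-TZVP gives gas-phase barriers of 12.2 kcal/mol for the bromo member and 15.1 kcal/mol for the methoxy member.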